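A: Take the drawing: `Clc1cccc(/[N:2]=[CH:5]/[O:7][c:1]2ccccc2)c1>>Clc1cccc([N:2]([CH:5]=[O:7])[c:1]2ccccc2)c1`. C1 is a ring carbon of an unsubstituted phenyl group, and it carries O7. O7 is joined to C5, which bears one hydrogen and a double bond to N2. N2 carries a second ring, a chlorophenyl group whose chlorine stands meta to N2.

B: And on the right-hand side?

A: N2 now carries both rings and C5, and C5 ends as a formyl carbon with its double bond to O7. C1-N2 forms and C1-O7 breaks, while O7-C5 rises to a double bond and C5-N2 drops to a single bond.

A: The step drawn here, read from left to right, is a Chapman rearrangement.

B: How high is the saddle point between those two ends, and which number deserves the name "the barrier"? Does it depend on the kind of energy, on the level, on the medium?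

A: Energies are given in electronic energy at ωB97M-V/def2-TZVP//B3LYP-D3(BJ)/def2-SVP in the gas phase, unless something else is named, and a barrier is counted from the reactant at its lowest located minimum. The calculation finds a barrier in electronic energy above the reactant at its lowest located minimum at ωB97M-V/def2-TZVP//B3LYP-D3(BJ)/def2-SVP in the gas phase that comes to 45.4 kcal/mol.

B: That is bare electronic energy. What happens with the vibrations included?

A: With zero-point energy, the step shows a barrier in electronic energy with zero-point energy above the reactant at its lowest located minimum at ωB97M-V/def2-TZVP//B3LYP-D3(BJ)/def2-SVP in the gas phase that comes to 43.6 kcal/mol.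

B: And enthalpy?

A: Next comes a barrier in enthalpy above the reactant at its lowest located minimum at ωB97M-V/def2-TZVP//B3LYP-D3(BJ)/def2-SVP in the gas phase that comes to 43.5 kcal/mol.

B: Free energy?

A: The harmonic treatment has a barrier in free energy (harmonic, 1 atm) above the reactant at its lowest located minimum at ωB97M-V/def2-TZVP//B3LYP-D3(BJ)/def2-SVP in the gas phase that comes to 43.5 kcal/mol.

B: What does the treatment of low modes after Grimme do?

A: It places each vibration's entropy between that of a harmonic oscillator and that of a free rotor, the softer vibrations nearer the rotor, and it keeps zero-point energy and enthalpy harmonic. With it, the step shows a barrier in free energy (low modes after Grimme, 1 atm) above the reactant at its lowest located minimum at ωB97M-V/def2-TZVP//B3LYP-D3(BJ)/def2-SVP in the gas phase that comes to 43.6 kcal/mol.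

B: And the standard state?

A: The harmonic treatment then has a barrier in free energy (harmonic, 1 M) above the reactant at its lowest located minimum at ωB97M-V/def2-TZVP//B3LYP-D3(BJ)/def2-SVP in the gas phase that comes to 43.5 kcal/mol. The treatment after Grimme has a barrier in free energy (low modes after Grimme, 1 M) above the reactant at its lowest located minimum at ωB97M-V/def2-TZVP//B3LYP-D3(BJ)/def2-SVP in the gas phase that comes to 43.6 kcal/mol.

B: Now keep the geometries and change the level. What does each one give?

A: With the saddle point and the minima on both sides kept as optimised at B3LYP-D3(BJ)/def2-SVP, the barrier in electronic energy above the reactant at its lowest located minimum in the gas phase comes to 44.9 kcal/mol at B3LYP-D3(BJ)/def2-SVP, 48.3 kcal/mol at M06-2X/6-311+G(d,p), 45.5 kcal/mol at ωB97X-D/6-311+G(d,p), 45.8 kcal/mol at ωB97X-D/def2-TZVP and 45.4 kcal/mol at ωB97M-V/def2-TZVP.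

B: Set each beside the geometry's own level.

A: In electronic energy in the gas phase, the change from B3LYP-D3(BJ)/def2-SVP to M06-2X/6-311+G(d,p)//B3LYP-D3(BJ)/def2-SVP raises the barrier, counted from the reactant at its lowest located minimum, by 3.4 kcal/mol. Likewise, in electronic energy in the gas phase, the change from B3LYP-D3(BJ)/def2-SVP to ωB97X-D/6-311+G(d,p)//B3LYP-D3(BJ)/def2-SVP moves the barrier, counted from the reactant at its lowest located minimum, by 0.6 kcal/mol, which counts as about the same. In the same comparison, in electronic energy in the gas phase, the change from B3LYP-D3(BJ)/def2-SVP to ωB97X-D/def2-TZVP//B3LYP-D3(BJ)/def2-SVP moves the barrier, counted from the reactant at its lowest located minimum, by 0.9 kcal/mol, which counts as about the same.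

B: What about a continuum around the molecule?

A: Going from the gas phase to a conductor-like polarizable continuum model of toluene at B3LYP-D3(BJ)/def2-SVP, in electronic energy, lowers the barrier, counted from the reactant at its lowest located minimum, by 1.2 kcal/mol. Next, going from the gas phase to the SMD (solvation model based on density) continuum model of toluene at B3LYP-D3(BJ)/def2-SVP, in electronic energy, lowers the barrier, counted from the reactant at its lowest located minimum, by 1.3 kcal/mol. For the other solvent, going from the gas phase to a conductor-like polarizable continuum model of acetonitrile at B3LYP-D3(BJ)/def2-SVP, in electronic energy, lowers the barrier, counted from the reactant at its lowest located minimum, by 2.1 kcal/mol. Finally, going from the gas phase to the SMD (solvation model based on density) continuum model of acetonitrile at B3LYP-D3(BJ)/def2-SVP, in electronic energy, lowers the barrier, counted from the reactant at its lowest located minimum, by 2.5 kcal/mol.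

B: Where does the step lead?

A: The step shows a reaction energy of -17.3 kcal/mol in electronic energy between the minima at the two ends of the path at B3LYP-D3(BJ)/def2-SVP in the gas phase. It also has a reaction energy of -16.0 kcal/mol in electronic energy between the minima at the two ends of the path at ωB97M-V/def2-TZVP//B3LYP-D3(BJ)/def2-SVP in the gas phase.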